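Read the drawings first. Both reactions use the same nitrone, `C=CC[N+:2](=[CH2:5])[O-:3]`, which carries an allyl group on N2 and two hydrogens on C5. The partner is a monosubstituted alkene: `[CH2:7]=[CH:6][Se]C` in the methylseleno member, `[CH2:7]=[CH:6]C1CC1` in the cyclopropyl member. In each alkene C7 is the bare methylene end and C6 carries the group. The new bonds are C5-C7 and O3-C6, and the reacting atoms form a ring of five atoms on the exo path in both members. The one change stands directly on C6, an atom that gains a bond.

From the structures, the forecaster reasoned that both groups would help the alkene meet the nitrone, though unequally. It thought that the cyclopropyl ring would donate only through its bent ring bonds and only in a specific orientation. It reasoned that a selenium lone pair conjugated with the alkene would raise the alkene's occupied frontier orbital more strongly. The forecaster argued that selenium would stabilise positive character developing on C6 and would weaken the alkene double bond somewhat. The forecaster concluded that the methylseleno member would have the lower barrier, and it guessed a figure for the gap.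

Now the energies: the level is ωB97M-V/def2-TZVP//B3LYP-D3(BJ)/def2-SVP in the gas phase and the energies are given in electronic energy, unless something else is named; a barrier is counted from the separated molecules. The blind forecast that the methylseleno member would have the lower barrier holds: the barrier in electronic energy above the separated molecules at ωB97M-V/def2-TZVP//B3LYP-D3(BJ)/def2-SVP in the gas phase for the cyclopropyl member, 11.5 kcal/mol, is higher than that for the methylseleno member, 10.2 kcal/mol. On the size of the gap, the blind forecast of 2.0 kcal/mol for the gap by which the methylseleno member would lie below the other, both barriers taken in electronic energy above the separated molecules at ωB97M-V/def2-TZVP//B3LYP-D3(BJ)/def2-SVP in the gas phase, came out 0.7 kcal/mol too large, which counts as a hit. Between the two members, the barrier in electronic energy above the separated molecules at ωB97M-V/def2-TZVP//B3LYP-D3(BJ)/def2-SVP in the gas phase of the methylseleno member lies 1.3 kcal/mol below that of the cyclopropyl member.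

Next come the two transition states, and for these charges are IAO charges and bond orders are Wiberg bond orders in the IAO basis, at B3LYP-D3(BJ)/def2-SVP. The transition state is early in both members. The group stands on C6. The atom to look at is C6 itself. The charge on C6 at the transition state of the cyclopropyl member, -0.07 e, is more positive than that at the transition state of the methylseleno member, -0.23 e. How evenly do C5-C7 and O3-C6 change? The synchronicity at the transition state of the cyclopropyl member, 0.86, is larger than that at the transition state of the methylseleno member, 0.79. Across the remaining reacting atoms, the two members are about the same in the mean share of their change in bond order that the two forming bonds have made, the charge on C5, the charge on O3 and the charge on C7, all at the transition state.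

The step closes a five-membered ring: `C=CCN1CC[C@H]([Se]C)O1` from the methylseleno member and `C=CCN1CC[C@H](C2CC2)O1` from the cyclopropyl member. For the energy of that step, the reaction energy in electronic energy between the separate, relaxed molecules of the two sides at ωB97M-V/def2-TZVP//B3LYP-D3(BJ)/def2-SVP in the gas phase for the cyclopropyl member, -36.3 kcal/mol, and that for the methylseleno member, -36.5 kcal/mol, are about the same. Turning to the level used for the geometries, the barrier in electronic energy above the separated molecules at B3LYP-D3(BJ)/def2-SVP in the gas phase for the cyclopropyl member, 6.4 kcal/mol, is higher than that for the methylseleno member, 4.8 kcal/mol.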